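A five-membered triazole ring forms the centre of compound P, `c1ccn([c:3]1-[c:2]1nn[c:6]([n:5]1-[c:4]1[c:8](Cl)cc(c[cH:1]1)Cl)Sc1ncc(s1)[N+](=O)[O-])C`. Its N5 carries a dichlorophenyl ring through the bond N5-C4, its C2 carries a pyrrole ring with a methyl group on nitrogen through the bond C2-C3, and its C6 carries a sulfur atom that leads on to a nitrothiazole ring. A five-membered pyrazole ring forms the centre of compound Q, `c1c(c[cH:17][c:9]([c:14]1[Cl:12])-[c:10]1[n:16][nH]c[c:13]1-[c:15]1sc2nnc(CCC)n2n1)Cl`. Its C10 carries a dichlorophenyl ring through the bond C10-C9, and its C13 carries, through the bond C13-C15, a fused pair of five-membered rings, a thiadiazole and a triazole, the latter with a propyl chain. The moving bonds are alike in what they join: each ties a five-membered aromatic ring to a six-membered benzene ring, and in each benzene ring one chlorine stands opposite the bond. They differ at the azole end, where the bond leaves a ring nitrogen in compound P and a ring carbon in compound Q. The step, each time, is a turn around the bond linking two aromatic rings, by way of the flat form. The account follows that passage in each molecule along one path from minimum to minimum. OrbMol v2 (a neural network potential) gave energies and structures. The atoms flanking each axis define the edges of the passage. Of the four atoms beside the axis of compound P, C6 bears a sulfur substituent, C2 bears an aryl ring, C1 bears a hydrogen and C8 bears a chlorine. Of the four atoms beside the axis of compound Q, N16 is bare, C13 bears an aryl ring, C17 bears a hydrogen and C14 bears a chlorine. These molecules differ in more than the groups next to the axis. The nitrothiazole ring of compound P, like the propyl chain of compound Q, stands apart from the moving bond. The potential was trained to match ωB97M-V in def2-TZVPD. Compound P comes next. Going through the plane brings C2 of compound P past C1 and C6 past C8. A turn about C3-C2 of compound P comes with the motion. Gas-phase electronic energy is meant, measured from the first minimum. The path meets a barrier of 32.0 kcal/mol for compound P. Each barrier comes from one starting conformer only. At the top the angle between the two ring planes of compound P comes to 2°; it is about 75° at the outset and about 70° at the finish. On the edge where C2 of compound P faces C1, the closest contact at the top is C3···H1 at 2.01 Å. The second minimum of compound P sits 3.0 kcal/mol above the first. Compound Q follows the same kind of path. In the flat form of compound Q C13 lines up with C17, and N16 with C14. The passage takes a climb of 9.2 kcal/mol to the saddle point for compound Q. At the outset the angle between the two ring planes of compound Q is about 55°, at the top 2°, at the finish about 70°. At the top the torsion C13-C10-C9-C14 of compound Q comes to -177°. On the edge where C13 of compound Q faces C17, the closest contact at the top is C15···H17 at 2.34 Å. On the edge where N16 of compound Q faces C14, the closest contact at the top is N16···Cl12 at 2.88 Å. At the top the angle C13-C10-C9 of compound Q comes to 129°; it is 129° at the outset and 128° at the finish. C10-C9 of compound Q keeps the value 1.48 Å from start to end. The end of compound Q lies at 0.8 kcal/mol against the start, which counts as level. Each molecule has a single located transition state here, and more may exist. Set side by side, the saddle points yield a single comparison. Compound Q passes over a barrier 22.8 kcal/mol lower than that of compound P.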